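`O=[N+:3]([O-])[C:6]1([C:9](=[O:5])[O-:1])CC(Cl)(Cl)C1`

With a substrate like this, I start with what sits on the carbon that has to change. C6 belongs to a four-membered ring and carries two groups: a nitro group through N3 and a carboxylate through C9. Two methylene groups flank C6, and the remaining ring carbon holds two chlorines. In the carboxylate, O1 has the formal negative charge and O5 is the carbonyl oxygen. The reaction as drawn is `O=[N+:3]([O-])[C:6]1([C:9](=[O:5])[O-:1])CC(Cl)(Cl)C1>>[O:5]=[C:9]=[O:1].[O-][N+:3]([O-])=[C:6]1CC(Cl)(Cl)C1`. The step drawn here, read from left to right, is a loss of carbon dioxide from a nitroacetate anion.

One bond breaks, C9-C6. Carbon dioxide leaves with O1 and O5 on C9, and in the drawing O1-C9 rises to a double bond. The ring fragment keeps its nitrogen, and C6-N3 rises to a double bond, with two formally negative oxygens on N3. The four-membered ring stays intact, and both chlorines stay where they are.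

How high is the climb to the saddle point? And when somebody quotes "the barrier" for this step, which number is meant: counted from where, and by which method on the same structures?

What follows is electronic energy at ωB97M-V/def2-TZVP on geometries from B3LYP-D3(BJ)/ma-def2-SVP (with p functions on hydrogen) in a conductor-like polarizable continuum model of water, with each barrier counted from the reactant at its lowest located minimum, wherever nothing else is named; the geometries were optimised in that medium too. For this loss of carbon dioxide, the calculation arrives at a 17.0 kcal/mol barrier at ωB97M-V/def2-TZVP//B3LYP-D3(BJ)/ma-def2-SVP (with p functions on hydrogen) in a conductor-like polarizable continuum model of water, in electronic energy, above the reactant at its lowest located minimum.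

The count can start elsewhere too. The minimum at the reactant end of the path is a starting point of its own, and from there the step has a 17.0 kcal/mol barrier at ωB97M-V/def2-TZVP//B3LYP-D3(BJ)/ma-def2-SVP (with p functions on hydrogen) in a conductor-like polarizable continuum model of water, in electronic energy, above the minimum at the reactant end of the path.

Now the method. With the saddle point and the minima on both sides kept as optimised at B3LYP-D3(BJ)/ma-def2-SVP (with p functions on hydrogen), the barrier in electronic energy above the reactant at its lowest located minimum in a conductor-like polarizable continuum model of water comes to 13.6 kcal/mol at B3LYP-D3(BJ)/ma-def2-SVP (with p functions on hydrogen), 15.3 kcal/mol at M06-2X/def2-TZVP, 14.9 kcal/mol at PBE0-D3(BJ)/def2-TZVP and 17.0 kcal/mol at ωB97M-V/def2-TZVP.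

Where does the step lead? The step comes with an 11.4 kcal/mol reaction energy at ωB97M-V/def2-TZVP//B3LYP-D3(BJ)/ma-def2-SVP (with p functions on hydrogen) in a conductor-like polarizable continuum model of water, in electronic energy, between the minima at the two ends of the path. The path also shows a 9.6 kcal/mol reaction energy at B3LYP-D3(BJ)/ma-def2-SVP (with p functions on hydrogen) in a conductor-like polarizable continuum model of water, in electronic energy, between the minima at the two ends of the path.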